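Bonds to track in `C[N:4]1[C:2](=[O:5])[C:6](=O)[C:1](Cl)=[C:9]1c1cccc(C(F)(F)F)c1>>C/[N:4]=[C:9](\c1cccc(C(F)(F)F)c1)[C:1](Cl)=[C:6]=O.[C-:2]#[O+:5]`: N4-C2 and C2-C6 break, and no bond forms between atoms that start apart. As drawn, from left to right, this step is a loss of carbon monoxide from a pyrrole-2,3-dione to an imidoylketene. The reactant `C[N:4]1[C:2](=[O:5])[C:6](=O)[C:1](Cl)=[C:9]1c1cccc(C(F)(F)F)c1` is a five-membered ring of N4, C2, C6, C1 and C9. C2 and C6 are neighbouring ring carbonyl carbons: C2 has O5 as its oxygen, and C6 has an oxygen with no label. N4 carries a methyl group and sits between C2 and C9. C1 carries a chlorine atom and is double-bonded to C9. C9 carries a phenyl ring with a trifluoromethyl group meta to C9. Note to self: cutting N4-C2 and C2-C6 takes C2 out of the ring with O5 still attached, and what remains is the open chain `C/[N:4]=[C:9](/[C:1](Cl)=[C:6]=O)c1cccc(C(F)(F)F)c1`, running from N4 through C9 and C1 to C6. N4-C9 rises to a double bond. C1-C9 drops to a single bond. C6-C1 rises to a double bond, and C6 is the ketene carbon, double-bonded to C1 and to its oxygen. C2 and O5 make up `[C-:2]#[O+:5]`: C2-O5 is double in the reactant and triple here, with a formal negative charge on C2 and a formal positive charge on O5. No structure was relaxed in a solvent model: each such model acts on the gas-phase geometries as they are; the zero of every barrier is the reactant at its lowest located minimum; every barrier here is an electronic energy at B3LYP-D3(BJ)/def2-SVP. This step has a barrier of 50.2 kcal/mol in the gas phase and one of 55.5 kcal/mol in a conductor-like polarizable continuum model of acetonitrile; that makes a shift of +5.3 kcal/mol. Across the 245 steps counted in this class, this change of medium moves the barrier by +5.1 kcal/mol in the median; +4.0 kcal/mol to +6.0 kcal/mol covers eight of ten steps; this step is one of the counted; it lies within that span. If a further step of this class is in question, add 5.1 kcal/mol to the value in the gas phase, and the result estimates that step's barrier in the conductor-like model of acetonitrile, in most cases within 1.1 kcal/mol, the span's greatest distance from the median; the margin is on the shift alone, not on how true the continuum model is. On the present step 50.2 kcal/mol plus 5.1 kcal/mol comes out at 55.3 kcal/mol; the barrier computed in the conductor-like model of acetonitrile is 55.5 kcal/mol, and that leaves 0.2 kcal/mol, inside the margin; without the 5.1 kcal/mol of the rule the gap is 5.3 kcal/mol.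

How often such an estimate holds was counted on some computed cases of the class; for further cases it may hold less often.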